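Here is the step: `CC(=O)NC[C@H]1CN(c2ccc([C:7](CF)=[O:4])cc2)C(=O)O1.[IrH+:3]<-1<-2<-3<-4<-5(<-[cH]6[cH]2[cH-]5[cH]3[cH]64)[N:2](S(=O)(=O)c2ccc(C)cc2)CC[NH2:6]1>>CC(=O)NC[C@H]1CN(c2ccc([C@@H:7](CF)[OH:4])cc2)C(=O)O1.[Ir+:3]1<-2<-3<-4<-5(<-[cH-]6[cH]2[cH]3[cH]4[cH]56)[N:2](CC[NH:6]1)S(=O)(c1ccc(cc1)C)=O`. Coordinates and energies were taken from a neural network potential, OrbMol v2. Start at the acetyl end of the organic partner: its amide nitrogen hangs on a methylene, and that methylene sits on an oxazolidinone ring. The ring nitrogen carries a benzene ring, and at the para carbon of that benzene ring stands C7, a ketone carbon bonded to O4 and to a fluoromethyl group. Past the ketone comes the metal. In the starting complex Ir3 holds cyclopentadienyl and a tosylated ethylenediamine. An ethylene bridge joins N2 to N6, the sulfonyl group stays on N2, H6 sits on N6, and H3 sits on Ir3. The whole is neutral, as the charges drawn on the metal and on its ring cancel. The step is the reduction of a carbonyl group by an iridium hydride and the amine bound beside it. As the drawing has it, C7-H3 and O4-H6 form while Ir3-H3 and N6-H6 break.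

The drawing leaves plenty open. Do the partners stay together at the ends, or drift apart? Which way does the benzene ring on C7 lie relative to the ring on the metal? Do hydride and proton travel in one go, or does one lead? How straight is the path of each hydrogen in transit? What happens to the ketone bond, and to the metal's grip on the diamine?

Now the shape along the way. At the start and at the end the two molecules form a single complex, and in the arrangement computed, the aromatic ring on C7 points away from the ring ligand of Ir3. Ir3-H3 runs from 1.60 Å at the outset to 1.94 Å at the top, and N6-H6 is 1.02 Å at the outset and 1.19 Å at the top. The angle Ir3-H3-C7 is 152° at the top, and the angle N6-H6-O4 measures 165° at the top. The hydride still bridges metal and carbon at the transition state, nearer to carbon, while the proton is on the move. O4-C7 passes from 1.22 Å at the outset to 1.32 Å at the top and to 1.41 Å at the finish. C7-H3 runs from 1.22 Å at the top to 1.10 Å at the finish, and at the finish O4-H6 reads 0.97 Å. The saddle-point length of O4-H6 is left out, as the method fixes it less well. Ir3-N6 reads 2.08 Å at the top, against 2.15 Å at the outset and 1.93 Å at the finish, and Ir3-N2 runs from 2.08 Å at the outset to 2.04 Å at the top and to 2.01 Å at the finish.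

Last come the energies. OrbMol v2 approximates ωB97M-V/def2-TZVPD, and a small network trained at this level on similar steps corrected its electronic energies. Now the climb itself, from the outset to the finish. Barriers count from the first minimum, as gas-phase electronic energy. The path passes through a saddle point 24.6 kcal/mol above the start. The barrier starts from one arrangement and conformer of the partners, and a lower one may exist. The step ends 5.8 kcal/mol above its start. The electronic energies include no zero-point energy, and a hydrogen moves in this step.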